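Start with what is drawn: `CC[C:3]([CH:8]=[CH2:1])=[N+:4]=[N-:6]>>CC[C:3]1=[CH:8][CH2:1][N:6]=[N:4]1`. The forecaster reasoned that the terminal nitrogen N6 would attack the terminal alkene carbon C1 and close a ring. As drawn, from left to right, this step is a 1,5-electrocyclisation of a vinyldiazo compound to a 3H-pyrazole.

What can be read off the drawing alone? C3 carries the ethyl group, the vinyl group made of C8 and C1, and the diazo nitrogens N4 and N6. N4 bears the formal positive charge and N6 the formal negative one. C1-N6 is the one bond that forms. C8-C3 rises to a double bond. C1-C8 drops to a single bond. C3-N4 drops to a single bond as well. N4-N6 is drawn double on both sides. The product as drawn holds a five-membered ring.

What would it cost to bring the two ends of the chain together? The forecaster reasoned that the conjugated chain would only have to curl until N6 and C1 approach each other. It thought that no bond would break in the event and that the pi system would merely reorganise. It argued that the main cost would be the conjugation lost in the twist and the entropy of freezing a rotor. A weak bonding contact should offset part of that cost. The ethyl group on C3 should neither hinder the closure nor greatly speed it. The forecaster concluded that these costs would fix the height of the barrier.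

And the forming bond at the saddle point? The forecaster expected C1-N6 to be still long there. It reasoned that the new sigma bond would appear late in the closure.

Where on the path would the saddle point lie? The forecaster reasoned that going from an open dipole to a ring would release energy. It judged that the geometry would still have to reorganise a great deal. It concluded that the transition state would be central.

Each of these claims needs a number before it can be weighed. What follows is free energy (low modes after Grimme, 1 M) at ωB97M-V/def2-TZVP on geometries from B3LYP-D3(BJ)/def2-SVP in the gas phase wherever nothing else is named, with each barrier counted from the minimum at the reactant end of the path. Is there a true saddle point to speak of? The optimised structure has a single imaginary frequency of 527i cm-1.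

How high does it lie? The calculation gives a 23.9 kcal/mol barrier in free energy (low modes after Grimme, 1 M) above the minimum at the reactant end of the path at ωB97M-V/def2-TZVP//B3LYP-D3(BJ)/def2-SVP in the gas phase. The blind forecast of 18.0 kcal/mol for the barrier in free energy (low modes after Grimme, 1 M) above the minimum at the reactant end of the path at ωB97M-V/def2-TZVP//B3LYP-D3(BJ)/def2-SVP in the gas phase was 5.9 kcal/mol too low. And the far end of the path? Closing the ring comes with a reaction energy in free energy (low modes after Grimme, 1 M) between the minima at the two ends of the path at ωB97M-V/def2-TZVP//B3LYP-D3(BJ)/def2-SVP in the gas phase that comes to -14.7 kcal/mol.

Next comes the distance between the two ring-closing atoms. The saddle point has a C1-N6 distance of 2.22 Å at the transition state. The forecast of 2.15 Å for C1-N6 was 0.07 Å too short, which counts as a hit. For scale, the finished ring has a C1-N6 distance of 1.47 Å at the product end of the path.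

What happens to the electrons on the way there? By bond order is meant the Wiberg bond order in the IAO basis, by charge the IAO charge, at B3LYP-D3(BJ)/def2-SVP. Do the two ends of the chain change their charges? The calculation has C1 with a charge of -0.33 e at the reactant end of the path and C1 with a charge of -0.34 e at the transition state. The other end shows N6 with a charge of -0.13 e at the reactant end of the path and N6 with a charge of -0.10 e at the transition state.

How far have the bonds come? The new bond stands at a C1-N6 bond order of 0.45, and C1-N6 has made 38% of its change in bond order. Along the chain the structure shows a C8-C3 bond order of 1.43, a C1-C8 bond order of 1.45 and a C3-N4 bond order of 1.20. The nitrogen pair has an N4-N6 bond order of 2.11. Along the path the bonds change in one stage.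

That leaves the position of the saddle point on the path: the blind forecast that the transition state would be central does not hold: the saddle point is early.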